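How high is the barrier of the step that takes `[CH2:4]=[NH+:6][CH-:2]C` and `N[C@@H:3]1[CH2:7]O1` to `CC1NCCOC1N`, and how far does that number differ between levels of theory?

C3-C2 and C7-C4 have to form, and C3-C7 has to break. The drawn structures locate these bonds. In the first reactant, C2 carries a methyl group and a negative formal charge and is bonded to N6, which carries a positive formal charge and a double bond to the methylene carbon C4. In the second reactant, C3 bears the amino group and forms a three-membered ring with C7 and one oxygen. C3-C7 joins the two ring carbons, so the ring opens, and the oxygen stays bonded to both. C4-N6 drops to a single bond. The product is a neutral six-membered ring of C2, N6, C4, C7, the oxygen and C3, with the methyl group still on C2 and the amino group still on C3. At the saddle point the reacting atoms C2, N6, C4, C7 and C3 form a ring of five atoms.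

That saddle point and the minima on both sides were optimised at B3LYP-D3(BJ)/def2-SVP in the gas phase; every other level is a single point on those geometries. Two questions are open. How high does the saddle point lie above the separated molecules at each level? And by how much, and in which direction, does each single point shift the barrier against the geometry's own level?

For the energies, the level is B3LYP-D3(BJ)/def2-SVP in the gas phase and the energies are given in electronic energy, unless something else is named; a barrier is counted from the separated molecules. The calculation finds a 41.9 kcal/mol barrier in electronic energy above the separated molecules at B3LYP-D3(BJ)/def2-SVP in the gas phase for this saddle point.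

Take the single points in order: the geometry's own functional and basis set with the dispersion term removed, then two other functionals on one common basis set. The first of these returns a 48.4 kcal/mol barrier in electronic energy above the separated molecules at B3LYP/def2-SVP//B3LYP-D3(BJ)/def2-SVP in the gas phase. The second yields a 47.3 kcal/mol barrier in electronic energy above the separated molecules at M06-2X/def2-TZVP//B3LYP-D3(BJ)/def2-SVP in the gas phase. The third yields a 46.9 kcal/mol barrier in electronic energy above the separated molecules at ωB97M-V/def2-TZVP//B3LYP-D3(BJ)/def2-SVP in the gas phase.

Now the shifts, in the same order. For the dispersion term, at B3LYP-D3(BJ)/def2-SVP, in electronic energy, the D3(BJ) dispersion term lowers the barrier, counted from the separated molecules, by 6.5 kcal/mol. For the second single point, in electronic energy in the gas phase, the change from B3LYP-D3(BJ)/def2-SVP to M06-2X/def2-TZVP//B3LYP-D3(BJ)/def2-SVP raises the barrier, counted from the separated molecules, by 5.4 kcal/mol. And for the third, in electronic energy in the gas phase, the change from B3LYP-D3(BJ)/def2-SVP to ωB97M-V/def2-TZVP//B3LYP-D3(BJ)/def2-SVP raises the barrier, counted from the separated molecules, by 5.0 kcal/mol.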